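At the reactant end of the path, before any bond has started to change, the two partners stand on the left of this reaction: `CS[CH:6]=[CH2:7].C[C:9](=[O:1])[O:8][OH:5]>>CS[C@@H:6]1[CH2:7][O:5]1.C[C:9]([OH:1])=[O:8]`.

The step drawn here, read from left to right, is an epoxidation of an alkene by a peracid (the Prilezhaev reaction).

What is the alkene? It is `CS[CH:6]=[CH2:7]`, a vinyl group on sulfur. C6 and C7 are joined by the carbon-carbon double bond. C6 carries one hydrogen and the sulfur atom of a methylthio group, so the sulfur stands directly on a reacting carbon. C7 is a methylene end with two hydrogens, and it bears no substituent.

What is the peracid? It is `C[C:9](=[O:1])[O:8][OH:5]`, peracetic acid. C9 carries a methyl group, a double bond to O1 and a single bond to O8. O8 is joined to O5, and O5 carries H5. The atoms that react make up one chain, running from O1 through C9, O8 and O5 to H5, and the methyl group on C9 stands next to that chain.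

Which bonds form? Three do. O5 ends up on the alkene carbons: C7-O5 is a new bond, and C6-O5 is a new bond. H5-O1 is the third new bond, and it joins the hydrogen to the carbonyl oxygen of the peracid.

Which bonds break? Two do. O5-O8 breaks, which parts the two peroxide oxygens. O5-H5 breaks, which takes the hydrogen from O5.

What becomes of the bonds that stay in place? C7-C6 drops to a single bond. C9-O1 drops to a single bond, and O8-C9 rises to a double bond. The double bond of the carboxyl carbon has thus moved from one oxygen to the other.

What comes out at the far end? One product is the epoxide `CS[C@@H:6]1[CH2:7][O:5]1`. This molecule has a three-membered ring. The methylthio group stays on C6, which also keeps its hydrogen, and C7 remains a methylene group. The other product is acetic acid, `C[C:9]([OH:1])=[O:8]`, with the former H5 on O1, O8 doubly bonded to C9, and the methyl group still on C9.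

Counted from the complex of the two partners, the energies are electronic, at B3LYP-D3(BJ)/def2-SVP in the gas phase; how far a bond has come is measured by the share made of its change in Wiberg bond order from end to end of the path. 17.8 kcal/mol up to the saddle point, -49.9 kcal/mol from end to end of the path. At the saddle point C7-O5 measures 1.97 Å (bond order 0.37), C6-O5 measures 2.46 Å (bond order 0.13), H5-O1 measures 1.70 Å (bond order 0.12), O5-H5 measures 0.99 Å (bond order 0.74) and O5-O8 measures 1.82 Å (bond order 0.52). There the several forming and breaking bonds have come 23% of their way on the mean; in its class, 120 steps computed alike, the median is 28% and eight of ten lie between 23% and 32%: this step lies at the lower edge of that span, within a point of its end. These steps split at their median reaction energy, -52.6 kcal/mol: the more downhill half has its saddle points at a median of 27%, the other half at 29%: in this class the bonds have come less far at the saddle points of the more downhill steps; this step is of the less downhill half. Three classes, computed alike and ordered by their median reaction energies, each with that median and, behind it, the median of how far the bonds have come at its saddle points: this step's own class, 120 steps: -52.6 kcal/mol, 28%; 32 steps of the kind a cycloreversion of a primary ozonide to a carbonyl oxide and a carbonyl compound: -10.1 kcal/mol, 54%; 44 steps of the kind a loss of carbon dioxide from a 1,3,4-oxathiazol-2-one to a nitrile sulfide: +8.6 kcal/mol, 62%. In this step's class the bonds have come within 5 points of the class's median in eight of ten or more of the steps: so much to allow for on a next step of the class; less far the more downhill that next step is.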